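How do I read this step from its drawing, and how far does its barrier depend on the calculation behind it?

Take the groups at the reacting atoms as they stand in `[H]/N=C/[C:6]1([CH2:3][OH:5])C[CH:2]1O>>[H]/N=C/[C:6](C[CH:2](O)[OH:5])=[CH2:3]`: C2 is a ring carbon bearing a hydroxyl group and one hydrogen, C3 is a methylene carbon bearing the hydroxyl oxygen O5, and C6 is a ring carbon bearing C3 and an imine carbon, whose nitrogen carries a hydrogen. The class of this step gathers steps that start from one molecule, drawn from two public data sets and recomputed alike, in each of which, as here, a carbon-oxygen bond forms, a carbon-carbon bond breaks, a carbon-oxygen bond breaks and a carbon-carbon single bond becomes a double bond. In the steps of one class the same bonds change and the same ones share an atom; the members have at most 10 non-hydrogen atoms.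

The molecule on the left is a cyclopropane, its three-membered ring made of C2, C6 and an unlabelled methylene carbon, and C6 carries no hydrogen. The ring opens where C2-C6 breaks. The oxygen O5 parts from its methylene carbon as C3-O5 breaks, and it keeps its hydrogen as the new bond C2-O5 forms. C6-C3 rises to a double bond. At the saddle point, the reacting atoms C2, O5, C3 and C6 form a ring of four atoms. New in the open-chain product are two hydroxyl groups on C2 and a terminal methylene end, C3, doubly bonded to C6, which now stands next to the imine carbon and is linked to C2 through the unlabelled methylene carbon.

Barriers from the minimum at the reactant end of the path, in electronic energy, in the gas phase, on geometries optimised at B3LYP-D3(BJ)/def2-SVP. Between M06-2X/def2-TZVP and ωB97M-V/def2-TZVP this step's barrier moves by -3.9 kcal/mol: from 54.7 kcal/mol to 50.8 kcal/mol. The 343 steps of its class computed alike show -2.2 kcal/mol in the median for that change, eight of ten between -3.1 kcal/mol and -0.5 kcal/mol: this step lies under the lower end of that span. The rule to carry over to a next step of this class computed alike: barrier at M06-2X/def2-TZVP plus the class's median gives the barrier at ωB97M-V/def2-TZVP, within 1.7 kcal/mol for eight of ten or more of the steps counted. This step's own barriers, 54.7 kcal/mol at M06-2X/def2-TZVP and 50.8 kcal/mol at ωB97M-V/def2-TZVP, differ by 3.9 kcal/mol; the sum with the median, 52.5 kcal/mol, is 1.7 kcal/mol off, within the allowance; that allowance is the span's longer side from the median: a step can lie beyond the end nearer the median and within the allowance. This step belongs to the 343 steps counted.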